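`C[C:7]1(C)[CH:2]=[C:6](c2ccc(Br)cc2)[CH:1]=[CH:9][S:3]1>>C[C:7](C)=[CH:2]/[C:6](c1ccc(Br)cc1)=[CH:1]\[CH:9]=[S:3]`

`C[C:7]1(C)[CH:2]=[C:6](c2c(F)c(F)c(F)c(F)c2F)[CH:1]=[CH:9][S:3]1>>C[C:7](C)=[CH:2]/[C:6](c1c(F)c(F)c(F)c(F)c1F)=[CH:1]\[CH:9]=[S:3]`

One class holds both reactions shown: taken from left to right as drawn, either one is a six-electron ring opening of a 2H-thiopyran, in which the bond from sulfur to the saturated ring carbon breaks, to an open-chain thiocarbonyl compound with a cis middle double bond.

The 4-bromophenyl member and the pentafluorophenyl member share one skeleton and one set of bond changes. On the left-hand side of each stands a six-membered ring of one sulfur atom and five carbon atoms, with two double bonds in the ring. Its saturated carbon, C7, carries two methyl groups and is bonded to S3. From C7 the ring runs on to C2, which is double-bonded to C6; C6 is singly bonded to C1, C1 is double-bonded to C9, and C9 is singly bonded to S3. On the right-hand side of each stands an open chain with C7 at one end and S3 at the other, the sulfur now a thiocarbonyl sulfur on C9.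

S3-C7 breaks and the ring opens. C7-C2 rises to a double bond, C6-C1 rises to a double bond and S3-C9 rises to a double bond. C2-C6 drops to a single bond and C1-C9 drops to a single bond.

The one group that is changed is the aryl ring on C6: 4-bromophenyl in one member, pentafluorophenyl in the other. On both sides it is bonded directly to C6, an atom whose two chain bonds change. C6 lies two bonds from C7 and three bonds from S3. The bromine stands on the aryl position opposite the bond to C6, and the five fluorines fill all the free aryl positions.

The level B3LYP-D3(BJ)/def2-SVP and electronic energy are common to the four reaction energies; structures are not part of the comparison: reactants and products are the gas-phase ones in both media; both reaction energies are defined alike: the difference between the reactant and the product, each at its lowest located minimum, with the left-hand side subtracted; reaction energies are ranked with their signs, the more negative being the lower, and not ranked at 1.0 kcal/mol or less apart.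

The 4-bromophenyl member's reaction energy in the gas phase amounts to 14.5 kcal/mol, the pentafluorophenyl member's to 15.4 kcal/mol: too close to call, the difference being 0.9 kcal/mol.

The reaction energies in a conductor-like polarizable continuum model of acetonitrile are 13.3 kcal/mol (the 4-bromophenyl member) and 14.4 kcal/mol (the pentafluorophenyl member); the two differ by 1.1 kcal/mol, with the 4-bromophenyl member the lower.

The difference, the pentafluorophenyl member's reaction energy less the 4-bromophenyl member's, is what a formal exchange would cost or give: the pentafluorophenyl member's reaction forwards together with the 4-bromophenyl member's backwards.

Putting the conductor-like model of acetonitrile in place of the gas phase shifts the 4-bromophenyl member's reaction energy by -1.2 kcal/mol and the pentafluorophenyl member's by -1.0 kcal/mol; the difference reads +0.9 kcal/mol in the gas phase and +1.1 kcal/mol in the conductor-like model of acetonitrile and so changes by 0.2 kcal/mol.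

For this class the count runs over 222 pairs, which draw on 205 reactions: by size, reaction energies shift by 1.5 kcal/mol in the median and differences change by 0.6 kcal/mol; eight in ten differences change by no more than 1.3 kcal/mol; a lower member is named in the gas phase in 181 pairs; in the conductor-like model of acetonitrile that member stays lower in 173, gives way in none, and the call is too close in 8; the pairs counted for the class include this pair.

If a further pair from the class is to be judged, take the difference as it stands in the gas phase and use that value in the conductor-like model of acetonitrile: eight pairs out of ten stay within 1.3 kcal/mol; in 173 of the 181 ranked pairs the lower member stays the same; one reaction energy alone shifts by 1.5 kcal/mol in the median, at least double the 0.6 kcal/mol of a difference; the 1.3 kcal/mol reflects how the differences scatter, not how accurate the continuum model is.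

Carried over unchanged, this pair's difference would be off by 0.2 kcal/mol, within the 1.3 kcal/mol allowed; the call is too close in the gas phase; in the conductor-like model of acetonitrile the lower reaction energy belongs to the 4-bromophenyl member.

How often such an estimate holds was counted on some computed cases of the class; for further cases it may hold less often.

With the geometries unchanged, a better level, ωB97M-V/def2-TZVP, gives gas-phase reaction energies of +21.2 kcal/mol for the 4-bromophenyl member and +19.6 kcal/mol for the pentafluorophenyl member. By those values the pentafluorophenyl member has the lower reaction energy. In acetonitrile, by the same solvent shifts as above, they become +20.0 kcal/mol for the 4-bromophenyl member and +18.6 kcal/mol for the pentafluorophenyl member, so there the pentafluorophenyl member has the lower reaction energy, the reverse of the order found above.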